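`CS(=O)(=O)/[CH:5]=[CH:6]/[CH:1]=[CH2:2].C=C[CH:4]=[O:8]`

Which bonds have to be made and broken among C5, C4, C2 and O8? Look at the reaction as drawn: `CS(=O)(=O)/[CH:5]=[CH:6]/[CH:1]=[CH2:2].C=C[CH:4]=[O:8]>>C=C[C@@H:4]1[C@H:5](S(C)(=O)=O)[CH:6]=[CH:1][CH2:2][O:8]1`. The step drawn here, read from left to right, is a hetero-Diels-Alder reaction of a diene with a heterodienophile. What stands on the left? You have a chain of four carbons, C5, C6, C1 and C2, with double bonds between C5 and C6 and between C1 and C2. The other molecule is propenal, an aldehyde with C4 as its carbonyl carbon and O8 as its carbonyl oxygen. And on the right? There is one molecule, a six-membered ring of five carbons and O8. What is new in it? C5-C4 forms and C2-O8 forms, so the two molecules are joined at both ends of the chain. What is gone? C5-C6 drops to a single bond, C1-C2 drops to a single bond, and C4-O8 drops to a single bond, while C6-C1 rises to a double bond. What sits at the reacting atoms? C5 bears a methylsulfonyl group, attached through sulfur, and one hydrogen. C4 bears a vinyl group and one hydrogen. C2 is a methylene end with two hydrogens, and C6 and C1 each bear one hydrogen. In the product, C4 and C5 are neighbouring stereocentres, each drawn with a defined configuration. By reaction energy is meant the difference between the separate, relaxed molecules of the two sides; electronic energies in the gas phase are used throughout; one set of geometries, optimised at B3LYP-D3(BJ)/def2-SVP, serves both levels. For this step the calculation gives a reaction energy of -17.8 kcal/mol at B3LYP/def2-SVP and of -28.1 kcal/mol at B3LYP-D3(BJ)/def2-SVP; that is a shift of -10.3 kcal/mol. Over 648 counted steps of this class, the shift has a median of -6.7 kcal/mol, eight of ten from -8.3 kcal/mol to -5.1 kcal/mol; this step, one of those counted, lies under that span. As to a further step of the class, the estimate of the reaction energy at B3LYP-D3(BJ)/def2-SVP is the value at B3LYP/def2-SVP less 6.7 kcal/mol, give or take 1.6 kcal/mol (how far that span reaches from its median); what the margin covers is the shift's spread among the counted steps, not the error of either level. On this step: -17.8 kcal/mol less 6.7 kcal/mol gives -24.5 kcal/mol, where B3LYP-D3(BJ)/def2-SVP gives -28.1 kcal/mol, a gap of 3.6 kcal/mol, outside the margin.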